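`CS(=O)(=O)[C:5]([CH:7]=[CH2:3])=[CH2:2].C[C:4](C(=O)C(F)(F)F)=[CH2:9]`

Notes for later. The methylsulfonyl group sits on C5, which is bonded to C7 and to the methylene end C2, and C7 is bonded to the methylene end C3. On the other molecule, C4 carries a methyl group and a trifluoroacetyl group, and C9 is a bare methylene end.

Drawn out in full: `CS(=O)(=O)[C:5]([CH:7]=[CH2:3])=[CH2:2].C[C:4](C(=O)C(F)(F)F)=[CH2:9]>>CS(=O)(=O)[C:5]1=[CH:7][CH2:3][C@:4](C)(C(=O)C(F)(F)F)[CH2:9][CH2:2]1`

The step drawn here, read from left to right, is a Diels-Alder reaction.

Two bonds form, C3-C4 and C2-C9, and the product ring has six atoms. C7-C5 rises to a double bond, while C3-C7, C5-C2 and C4-C9 each drop to a single bond.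

What about the height of the barrier, from the structures alone? The forecaster reasoned that the trifluoroacetyl group would make the dienophile strongly electron-poor and speed the reaction. It reasoned that the sulfonyl group would also withdraw from the diene and leave the donor-acceptor gap wider than a plain diene would. The forecaster expected the quaternary carbon forming at C4 to raise the barrier. The forecaster concluded that the barrier should sit above that of a typical activated case.

The energy of the whole step got its own argument. The forecaster reasoned that trading two pi bonds for two sigma bonds should release a great deal of energy. It expected lost conjugation at the trifluoroacetyl group and the new quaternary centre to trim that gain. Extra eclipsing in the product ring should trim it too. The forecaster thought the sulfonyl-conjugated alkene would keep some stabilization.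

Now for numbers, and the convention comes first: unless something else is named, an energy here is an electronic energy at ωB97M-V/def2-TZVP on geometries from B3LYP-D3(BJ)/def2-SVP in the gas phase and a barrier is counted from the separated molecules.

The calculation gives a barrier that comes to 13.0 kcal/mol in electronic energy above the separated molecules at ωB97M-V/def2-TZVP//B3LYP-D3(BJ)/def2-SVP in the gas phase.

The blind forecast of 22.0 kcal/mol for the barrier in electronic energy above the separated molecules at ωB97M-V/def2-TZVP//B3LYP-D3(BJ)/def2-SVP in the gas phase lies 9.0 kcal/mol over the calculated value.

Next I go through the kinds of energy, one at a time. Zero-point energy is the vibrational energy that molecules keep even at their lowest vibrational level. Including it, the saddle point has a barrier that comes to 14.5 kcal/mol in electronic energy with zero-point energy above the separated molecules at ωB97M-V/def2-TZVP//B3LYP-D3(BJ)/def2-SVP in the gas phase. Enthalpy brings a barrier that comes to 13.9 kcal/mol in enthalpy above the separated molecules at ωB97M-V/def2-TZVP//B3LYP-D3(BJ)/def2-SVP in the gas phase. The harmonic treatment of free energy yields a barrier that comes to 27.9 kcal/mol in free energy (harmonic, 1 atm) above the separated molecules at ωB97M-V/def2-TZVP//B3LYP-D3(BJ)/def2-SVP in the gas phase. Changing how the low modes are handled yields a barrier that comes to 28.9 kcal/mol in free energy (low modes after Grimme, 1 atm) above the separated molecules at ωB97M-V/def2-TZVP//B3LYP-D3(BJ)/def2-SVP in the gas phase. The other standard state has a barrier that comes to 26.0 kcal/mol in free energy (harmonic, 1 M) above the separated molecules at ωB97M-V/def2-TZVP//B3LYP-D3(BJ)/def2-SVP in the gas phase, and with the low modes handled the same way, a barrier that comes to 27.0 kcal/mol in free energy (low modes after Grimme, 1 M) above the separated molecules at ωB97M-V/def2-TZVP//B3LYP-D3(BJ)/def2-SVP in the gas phase.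

The count also has a second possible start, the complex that the two partners form. From there, the computed value is a barrier that comes to 16.4 kcal/mol in electronic energy above the complex of the two partners at ωB97M-V/def2-TZVP//B3LYP-D3(BJ)/def2-SVP in the gas phase. Its free-energy counterpart is a barrier that comes to 20.0 kcal/mol in free energy (harmonic, 1 atm) above the complex of the two partners at ωB97M-V/def2-TZVP//B3LYP-D3(BJ)/def2-SVP in the gas phase.

Last comes where the step leads. The path ends with a reaction energy that comes to -43.5 kcal/mol in electronic energy between the minima at the two ends of the path at ωB97M-V/def2-TZVP//B3LYP-D3(BJ)/def2-SVP in the gas phase. The geometry method has a reaction energy that comes to -39.4 kcal/mol in electronic energy between the minima at the two ends of the path at B3LYP-D3(BJ)/def2-SVP in the gas phase. The free molecules give a reaction energy that comes to -47.2 kcal/mol in electronic energy between the separate, relaxed molecules of the two sides at ωB97M-V/def2-TZVP//B3LYP-D3(BJ)/def2-SVP in the gas phase.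

The blind forecast of -36.0 kcal/mol for the reaction energy in electronic energy between the separate, relaxed molecules of the two sides at ωB97M-V/def2-TZVP//B3LYP-D3(BJ)/def2-SVP in the gas phase lies 11.2 kcal/mol over the calculated value.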